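`CC(C)C/[CH:1]=[CH:4]/[CH2:7][SiH:6](C)C>>CC(C)C[C@H:1]([CH:4]=[CH2:7])[SiH:6](C)C`

`C[SiH:6](C)[CH2:7]/[CH:4]=[CH:1]/c1cccc(Cl)c1>>C[SiH:6](C)[C@@H:1](c1cccc(Cl)c1)[CH:4]=[CH2:7]`

The two reactions shown share their class: either one, taken from left to right as drawn, is a 1,3-silyl shift of an allylsilane.

The isobutyl member and the 3-chlorophenyl member share one reacting framework: a chain of the three carbons C7, C4 and C1, and a dimethylsilyl group whose silicon is Si6. On the left-hand side of each reaction stands an allylsilane, with Si6 bonded to the methylene carbon C7 and a double bond between C4 and C1. On the right-hand side stands its isomer, with Si6 bonded to C1 and with C7 as the methylene end of a vinyl group. The Si6-C1 bond forms and the Si6-C7 bond breaks. C7-C4 rises to a double bond, and C4-C1 drops to a single bond. C1 is drawn as a stereocentre in each product.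

The one group that is changed sits on C1: an isobutyl group in the isobutyl member, a 3-chlorophenyl group in the 3-chlorophenyl member. On the left-hand side it stands on a doubly bonded carbon at the far end of the chain from the silicon-bearing C7; on the right-hand side it shares C1 with Si6. A methylene carbon of the isobutyl group or a ring carbon of the 3-chlorophenyl group is the atom attached to C1. The chlorine stands on the ring, meta to that ring carbon.

For both members the reaction energy is taken between the reactant and the product, each at its lowest located minimum, right-hand side less left-hand side; the reaction energies compared are electronic ones, from the single level B3LYP-D3(BJ)/def2-SVP; reactants and products keep their gas-phase structures, and the solvent model is applied to these in a single-point calculation; lower means further towards the negative; at 1.0 kcal/mol or less apart, two reaction energies are too close to call.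

The reaction energies in the gas phase are 3.2 kcal/mol (the isobutyl member) and 5.4 kcal/mol (the 3-chlorophenyl member); the difference comes to 2.2 kcal/mol, and the lower value belongs to the isobutyl member.

In a conductor-like polarizable continuum model of toluene the isobutyl member shows a reaction energy of 3.2 kcal/mol, the 3-chlorophenyl member one of 5.4 kcal/mol, so that the isobutyl member lies 2.2 kcal/mol lower.

The 3-chlorophenyl member's reaction energy less the isobutyl member's equals the energy of an exchange on paper, in which the 3-chlorophenyl member's reaction runs forwards and the isobutyl member's backwards.

Putting the conductor-like model of toluene in place of the gas phase shifts the isobutyl member's reaction energy by 0.0 kcal/mol and the 3-chlorophenyl member's by 0.0 kcal/mol; the difference is +2.2 kcal/mol both times: unchanged to the tenth.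

From 183 reactions of this class 241 pairs were formed and counted: a pair's difference changes by a median of 0.1 kcal/mol, against 0.1 kcal/mol for a reaction energy alone, both as sizes; in eight pairs out of ten the change is 0.3 kcal/mol or less; 133 pairs can be ranked in the gas phase, and in the conductor-like model of toluene the ranking is unchanged in 127, reversed in none and lost, as too close, in 6; this pair is part of that count.

In the case of one more pair from this class, the difference in the gas phase serves as the estimate in the conductor-like model of toluene, to within 0.3 kcal/mol eight times out of ten; the lower member stays the lower in 127 of 133 pairs that can be ranked; in this class one reaction energy alone shifts no more than a difference changes: 0.1 kcal/mol against 0.1 kcal/mol in the median; the counts compare one setting with the other and give no verdict on the continuum model.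

The rule holds exactly here: the difference is the same to the tenth at both settings; in the gas phase as in the conductor-like model of toluene, the lower reaction energy belongs to the isobutyl member.

How often such an estimate holds was counted on some computed cases of the class; for further cases it may hold less often.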